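Step to keep on file: `C[CH:9](C[C:8](C#N)=[O:1])[CH2:5][OH:4]>>C[CH:9]1C[C:8]1(C#N)[OH:1].[O:4]=[CH2:5]`. C8 is a carbonyl carbon carrying the cyano group, and C9, one methylene away along the chain, carries a methyl group and the hydroxymethyl arm made of C5, O4 and H4. The bonds that change in this step: a carbon-carbon bond forms, a hydrogen-oxygen bond forms, a carbon-carbon bond breaks, a hydrogen-oxygen bond breaks, a carbon-oxygen single bond becomes a double bond and a carbon-oxygen double bond becomes a single bond; the members of its class, steps that start from one molecule, drawn from two public data sets and recomputed here, share this pattern. The class takes in which changing bonds share an atom and leaves out all else in a structure; in size the members go up to 10 non-hydrogen atoms. The reactant is one open chain, with a carbonyl at one end and a primary alcohol at the other. The unlabelled methylene is the only link between C8 and C9 as drawn. C9-C5 breaks, and that takes the hydroxymethyl arm off the chain. O4-H4 breaks and O1-H4 forms, which places H4 on O1. C5-O4 rises to a double bond, and C5 and O4 end up as formaldehyde, the other product. C8-O1 drops to a single bond. C9-C8 forms as the new carbon-carbon bond. At the saddle point the reacting atoms C9, C8, O1, H4, O4 and C5 form a ring of six atoms. New in the main product is a three-membered ring made of C8, C9 and the methylene. C8 now bears a hydroxyl group and the cyano group, and C9 bears the methyl group and one hydrogen. In this class one molecule passes through the saddle point; its barriers here are measured from the minimum at the reactant end of the path, at B3LYP-D3(BJ)/def2-SVP, gas phase, on that level's own geometries and harmonic frequencies. A barrier with zero-point energy is the electronic barrier plus the change in the energy that vibrations retain at absolute zero. The electronic barrier of this step, 58.6 kcal/mol, becomes 53.9 kcal/mol with zero-point energy: the correction amounts to -4.7 kcal/mol. 162 of this class's steps give a median correction of -3.3 kcal/mol; their middle four fifths span -4.6 kcal/mol to -2.2 kcal/mol; the step told here lies under that range. With only the electronic barrier of a further step in hand: take off 3.3 kcal/mol, keep 1.3 kcal/mol as margin; at least four of five counted steps lay inside. On this step the rule predicts 55.3 kcal/mol, the calculation finds 53.9 kcal/mol, 1.4 kcal/mol away, outside the margin.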